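`C[CH:4]=[CH2:3].[H]/N=[C:8](/C)[CH2:5][CH3:9]`

The forecaster could see the two drawn reactants, the two drawn products and the bonds that change; it could see no geometry of the saddle point and no energy. The reactants are propene, `C[CH:4]=[CH2:3]`, and an imine that bears a methyl and an ethyl group on its carbon C8, `[H]/N=[C:8](/C)[CH2:5][CH3:9]`. The products are ethene, `[CH2:9]=[CH2:5]`, and the imine `[H]/N=[C:8](/C)[CH:4](C)[CH3:3]`. Read side by side, the drawings show what has to change. H9 sits on C9 in the reactant and on C3 in the product: C9-H9 breaks and H9-C3 forms. C8 is bonded to C5 in the reactant and to C4 in the product: C5-C8 breaks and C8-C4 forms. C5-C9 rises to a double bond, and C4-C3 drops to a single bond. The six reacting atoms C3, C4, C8, C5, C9 and H9 form a ring of six atoms at the transition state.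

The forecaster reasoned that the same kinds of bonds are given up and made, so that the two sides should lie close in energy. From this balance, and from the near symmetry of an exchange of one alkene for another, it reasoned that the transition state would be central, with both partial bonds at C8 stretched to a like degree. The forecaster expected C8 to stand well beyond a normal single-bond distance from C5 and from C4 alike. It thought that the forming bond to the more substituted C4 should be the longer of the two. For the barrier, the forecaster argued that nothing in the structures assists the cleavage of a carbon-carbon single bond, and that C8 would have to be partly bonded to two carbons at once. The forecaster thought that the unsaturated character of C8 would help it accept the incoming bond, but it expected this help to be limited. It also expected the methyl group on C4, next to the methyl group on C8, to add to the cost. The barrier should therefore be very high, above that of ordinary ene reactions.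

The RGD1 data set gives the saddle point and the energies: electronic energies at B3LYP-D3/TZVP in the gas phase, each side as the set optimised it, each molecule on its own. Ours, on the set's geometries, are the bond orders (Wiberg, IAO basis) and the IAO charges, at B3LYP-D3(BJ)/def2-SVP. The set assigned the saddle point to this reaction with a trained classifier, and it reports no path followed from it at a DFT level.

The geometry comes first, beginning with the migrating carbon. The optimised saddle point has C8-C4 at 1.84 Å at the transition state; the forecast of 2.05 Å for C8-C4 came out 0.21 Å too long. On the other side of C8, the calculation finds C5-C8 at 1.78 Å. The forecast of 1.95 Å for C5-C8 came out 0.17 Å too long. The hydrogen stands between its two carbons with H9-C3 at 1.30 Å and C9-H9 at 1.37 Å. The bond orders describe the same picture: the bond order of H9-C3 at the transition state, 0.52, is smaller than that of C8-C4, 0.62, and the bond order of C9-H9 at the transition state, 0.43, is smaller than that of C5-C8, 0.67. The two bonds that only change their order show a bond order of 1.26 for C5-C9 at the transition state and a bond order of 1.23 for C4-C3. Expressed as shares of each bond's change, C8-C4 has made 64% of its change in bond order, and C5-C8 has made 32% of its change in bond order. For the hydrogen transfer, H9-C3 has made 54% of its change in bond order, and C9-H9 has made 56% of its change in bond order. On average the four forming and breaking bonds stand at 51% of their change in bond order. On the position of the saddle point, the blind forecast that the transition state would be central holds: this is a central transition state.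

The energies remain. Between the two sides the data set has a reaction energy of 2.4 kcal/mol. The way back has a reverse barrier above the separate products that comes to 71.6 kcal/mol. In the forward direction the saddle point stands at a barrier of 74.0 kcal/mol above the separate reactants, and the blind forecast of 88.0 kcal/mol for the barrier came out 14.0 kcal/mol too high.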